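The bonds to make and break can be read off this drawing, `C[Se@@:2](=[O:1])[C:9](C)(C)[CH2:6]CC(=O)C(F)(F)F>>C[Se:2][OH:1].C[C:9](C)=[CH:6]CC(=O)C(F)(F)F`: H6-O1 forms, H6-C6 breaks and C9-Se2 breaks. On the left, selenium carries a methyl group, the oxygen O1 and the carbon C9, which bears two methyl groups of its own. Next door, C6 bears H6 and the chain that runs on through a carbonyl group to the trifluoromethyl group. On the right, selenium has left with O1 and H6 as `C[Se]O`, where O1-Se2 drops to a single bond, and the carbon chain stays behind as the alkene `C[C:9](C)=[CH:6]CC(=O)C(F)(F)F`, where C6-C9 rises to a double bond. The step drawn here, read from left to right, is a selenoxide syn elimination.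

The saddle point and the minima on both sides were optimised at B3LYP-D3(BJ)/def2-SVP in the gas phase, and every other level here is a single point on those geometries. Anyone planning around a barrier has plain questions to ask. How high is this one at each level? How far does the number differ from level to level? And where do the two sides of the drawing stand against each other?

What follows is electronic energy at B3LYP-D3(BJ)/def2-SVP in the gas phase, with each barrier counted from the reactant at its lowest located minimum, wherever nothing else is named. Getting over the saddle point takes a barrier of 16.9 kcal/mol at B3LYP-D3(BJ)/def2-SVP in the gas phase, in electronic energy, above the reactant at its lowest located minimum. A single point on those structures gives a barrier of 17.6 kcal/mol at B3LYP/def2-SVP//B3LYP-D3(BJ)/def2-SVP in the gas phase, in electronic energy, above the reactant at its lowest located minimum. Changing both the method and the basis set, the calculation arrives at a barrier of 22.1 kcal/mol at PBE0-D3(BJ)/def2-TZVP//B3LYP-D3(BJ)/def2-SVP in the gas phase, in electronic energy, above the reactant at its lowest located minimum. The last level in the row brings a barrier of 25.3 kcal/mol at ωB97M-V/def2-TZVP//B3LYP-D3(BJ)/def2-SVP in the gas phase, in electronic energy, above the reactant at its lowest located minimum.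

Now the reaction energies. The step comes out with a reaction energy of 2.8 kcal/mol at B3LYP-D3(BJ)/def2-SVP in the gas phase, in electronic energy, between the separate, relaxed molecules of the two sides. The single point on the same minima yields a reaction energy of -6.3 kcal/mol at B3LYP/def2-SVP//B3LYP-D3(BJ)/def2-SVP in the gas phase, in electronic energy, between the separate, relaxed molecules of the two sides. Next in the row stands a reaction energy of 6.5 kcal/mol at PBE0-D3(BJ)/def2-TZVP//B3LYP-D3(BJ)/def2-SVP in the gas phase, in electronic energy, between the separate, relaxed molecules of the two sides, and then comes a reaction energy of 2.2 kcal/mol at ωB97M-V/def2-TZVP//B3LYP-D3(BJ)/def2-SVP in the gas phase, in electronic energy, between the separate, relaxed molecules of the two sides.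

Back to the barrier, in the same order of levels. The dispersion term has its own entry: at B3LYP-D3(BJ)/def2-SVP, in electronic energy, the D3(BJ) dispersion term moves the barrier, counted from the reactant at its lowest located minimum, by 0.7 kcal/mol: the two values count as about the same. How far do the other two levels stand from the geometry's own? From B3LYP-D3(BJ)/def2-SVP to PBE0-D3(BJ)/def2-TZVP//B3LYP-D3(BJ)/def2-SVP the barrier, counted from the reactant at its lowest located minimum, rises by 5.2 kcal/mol; both barriers are in electronic energy in the gas phase. For the last level in the row, from B3LYP-D3(BJ)/def2-SVP to ωB97M-V/def2-TZVP//B3LYP-D3(BJ)/def2-SVP the barrier, counted from the reactant at its lowest located minimum, rises by 8.4 kcal/mol; both barriers are in electronic energy in the gas phase.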